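`CCO[C:9](/[CH:2]=[N:5]/C)=[N+:7]=[N-:4]>>CCO[c:9]1[cH:2][n:5](C)[n:4][n:7]1`

`C/[N:5]=[CH:2]/[CH:9]=[N+:7]=[N-:4]>>C[n:5]1[cH:2][cH:9][n:7][n:4]1`

As drawn, from left to right, either reaction is a ring closure of an alpha-diazoimine to a 1,2,3-triazole.

One thing differs between the two substrates: C9 carries an ethoxy group in the ethoxy member and a hydrogen in the hydrogen member. Each substrate is an open chain: a diazo unit, C9 to N7 to N4, joined through C9 to the imine carbon C2, whose double bond runs to N5, and N5 carries a methyl group. In both members the end nitrogen N4 closes onto the imine nitrogen N5, and N5-N4 forms. No bond breaks as drawn. In the same step N5-C2 and C9-N7 drop to single bonds and C2-C9 rises to a double bond. The changed group sits on C9, which gets no new neighbour: C9 is bonded to neither N4 nor N5 and is joined to each through one atom, C2 on one side and N7 on the other. Each product is an N-methyl triazole, a five-membered ring of three nitrogens and two carbons, with the ethoxy group on one ring carbon in the ethoxy member and hydrogen on both ring carbons in the hydrogen member.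

Electronic energy and the level B3LYP-D3(BJ)/def2-SVP hold for every barrier here; a gap is called only where it is larger than 1.0 kcal/mol; each structure is the one optimised in the gas phase, and the solvent model is laid on it by a single point; the two barriers have one kind of zero: the reactant at its lowest located minimum.

In the gas phase the calculation gives 6.2 kcal/mol for the ethoxy member and 7.9 kcal/mol for the hydrogen member: the two lie 1.7 kcal/mol apart, and the ethoxy member has the lower barrier.

The barriers in a conductor-like polarizable continuum model of toluene are 6.1 kcal/mol for the ethoxy member and 8.2 kcal/mol for the hydrogen member, a gap of 2.1 kcal/mol with the ethoxy member as the lower.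

The change from the gas phase to the conductor-like model of toluene moves the ethoxy member's barrier by -0.1 kcal/mol and the hydrogen member's by +0.3 kcal/mol: the gap (the hydrogen member's barrier less the ethoxy member's) goes from +1.7 kcal/mol to +2.1 kcal/mol and so moves by 0.4 kcal/mol.

For the 31 pairs counted in this class, which 31 reactions make up, a gap moves by 0.3 kcal/mol in the median where a barrier moves by 0.3 kcal/mol (sizes alone), and by 0.5 kcal/mol or less in eight pairs of ten; 18 of the pairs have a gap that is called in the gas phase: in the conductor-like model of toluene the order is kept in 17 of these, turned round in none and too close to call in 1; the count holds this pair too.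

If a further pair of this class is in question, the gap in the gas phase carries over to the conductor-like model of toluene as it is, within 0.5 kcal/mol in eight cases of ten; against a gap's 0.3 kcal/mol, a barrier's own median move is 0.3 kcal/mol: no more; what is counted is how the change of medium carries through a pair, not the error of the continuum model.

With 0.4 kcal/mol, the move of this pair's gap lies within the 0.5 kcal/mol that eight of ten keep; and the order stands: the lower barrier is the ethoxy member's in the gas phase and in the conductor-like model of toluene.

How often such an estimate holds was counted on some computed cases of the class; for further cases it may hold less often.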